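You ask: what changes when this ketene meets this aldehyde, and what do two kinds of calculation give for its barrier?

Let us start with what sits around the reacting atoms in `CC(C)[C:5](C)=[C:7]=O.COC[CH:1]=[O:8]>>COC[C@@H:1]1[C@:5](C)(C(C)C)[C:7](=O)[O:8]1`. The step drawn here, read from left to right, is a [2+2] cycloaddition of a ketene with a carbonyl compound to a beta-lactone.

The ketene is `C[C:5](=[C:7]=O)C(C)C`. Its C5 carries a methyl group and an isopropyl group and no hydrogen, and a double bond joins C5 to C7. C7 carries nothing beyond C5 and its own oxygen, which has no label and is joined to C7 by a second double bond. The carbonyl partner is `COC[CH:1]=[O:8]`, an aldehyde. Its C1 carries one hydrogen and a methoxymethyl group, and a double bond joins C1 to O8. The methoxy oxygen stands one carbon away from C1 and takes no part in the bonds that change.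

Now pair the ends. C5 of the ketene meets C1 of the aldehyde, and the new bond C5-C1 joins two carbons. C7 meets O8, and the new bond C7-O8 joins the ketene's carbonyl carbon to the aldehyde's oxygen. Two bonds form in this step. C5-C7 drops to a single bond, and C1-O8 drops to a single bond.

The product is `COC[C@H:1]1[O:8][C:7](=O)[C@@:5]1(C)C(C)C`. It holds a four-membered ring of three carbons and one oxygen. C5 now bears four carbon neighbours: the methyl carbon, the isopropyl group's carbon, C1 and C7. C1 now bears its hydrogen, the methoxymethyl group, C5 and O8. C7 is now the carbonyl carbon of the lactone, with its unlabelled oxygen still doubly bonded. C1 and C5 are stereocentres as drawn.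

Gas phase, electronic energies, barriers from the separated molecules; the geometries come from B3LYP-D3(BJ)/def2-SVP. At M06-2X/def2-TZVP this step's barrier is 27.4 kcal/mol, at ωB97M-V/def2-TZVP 25.9 kcal/mol: a move by -1.5 kcal/mol. That move has a median of -0.9 kcal/mol in its class (357 steps computed alike) and runs from -1.3 kcal/mol to 0.0 kcal/mol in eight of ten: this step lies under the lower end of that span. The barrier at M06-2X/def2-TZVP with the class's median added came within 0.9 kcal/mol of the barrier at ωB97M-V/def2-TZVP in eight of ten or more of these steps: allow for as much on a next step of the class. For this step the sum is 26.5 kcal/mol and the barrier at ωB97M-V/def2-TZVP 25.9 kcal/mol: 0.6 kcal/mol apart, within the allowance.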